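On seeing `C[Si](C)(C)C/[N:8]=[CH:7]/[N:1](C)[C:5](C)=O>>C[Si](C)(C)C[N:8]([C:5](C)=O)/[CH:7]=[N:1]/C`, the forecaster thought of an acetyl carbon passing from one nitrogen to the other.

The step drawn here, read from left to right, is a 1,3-shift of an acyl group between the two nitrogens of an amidine.

I read the drawing for myself. On the left, N1 carries a methyl group, the acetyl carbon C5 and C7. C7 bears one hydrogen and is double-bonded to N8. N8 carries the trimethylsilylmethyl group. On the right, C5 sits on N8, and N1 keeps its methyl group and C7. So C5-N8 forms and C5-N1 breaks. N1-C7 rises to a double bond. C7-N8 drops to a single bond. I commit to that bookkeeping and go on.

Now I follow the forecaster's line. The forecaster pictured a cyclic transition state closed by N1, C7, N8 and C5. C5 would be held by both nitrogens at once. The forecaster reasoned that the double bond of the amidine would shift in concert with the transfer. The forecaster reasoned that C5 would pass through a geometry like a tetrahedral addition intermediate. The forecaster concluded that this passage would set the height of the barrier. The forecaster assumed that the step would be close to thermoneutral. The forecaster argued that such a step on a symmetric framework would have its transition state at the middle of the path. Both bonds at C5 should be stretched to partial-bond lengths of about the same size. The breaking C5-N1 should be a touch longer than the forming C5-N8. The forecaster reasoned that N8 would already have begun to engage.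

I move to the calculation. Is there a saddle point between the two ends? The optimised structure has a single imaginary frequency of 281i cm-1.

How far does each bond stretch? I take the new bond from the product side, with a C5-N8 distance of 1.40 Å at the product end of the path. Then I step back to the saddle point and read a C5-N8 distance of 1.72 Å at the transition state. The forecast of 1.85 Å for C5-N8 is 0.13 Å longer than the calculated value and counts as a hit.

Next is the bond that breaks. It starts from a C5-N1 distance of 1.40 Å at the reactant end of the path. At the saddle point it reaches a C5-N1 distance of 1.70 Å at the transition state. The forecast of 1.90 Å for C5-N1 is 0.20 Å longer than the calculated value. I set the two side by side. C5-N8 at the transition state, 1.72 Å, and C5-N1, 1.70 Å, are about the same.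

Now I need electrons as well as distances. Bond orders are Wiberg bond orders in the IAO basis and charges are IAO charges, at B3LYP-D3(BJ)/def2-SVP.

I start with the two nitrogens. The calculation has N1 with a charge of -0.18 e at the reactant end of the path and N8 with a charge of -0.25 e. On the saddle point I find N1 with a charge of -0.23 e at the transition state and N8 with a charge of -0.21 e. The acetyl carbon comes next, as C5 with a charge of 0.43 e at the reactant end of the path. The saddle point has C5 with a charge of 0.45 e at the transition state.

What about the bonds themselves? The saddle point carries a C5-N8 bond order of 0.59 and a C5-N1 bond order of 0.61. Inside the amidine unit I find an N1-C7 bond order of 1.42 and a C7-N8 bond order of 1.48.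

I check the imaginary mode too. Of the stretching of the two forming and breaking bonds in the imaginary mode, C5-N8 makes up 54%. Of the stretching of the two forming and breaking bonds in the imaginary mode, C5-N1 makes up 46%.

Where on the path does this structure stand? C5-N8 has covered 53% of the way to its product bond order at the transition state. C5-N1 has covered 46% of the way to its product bond order. On average the two forming and breaking bonds stand at 50% of their change in bond order. The blind forecast that the transition state would be central holds: the saddle point is central.

That leaves the energy. What follows is electronic energy at PBE0-D3(BJ)/def2-TZVP on geometries from B3LYP-D3(BJ)/def2-SVP in the gas phase wherever nothing else is named, with each barrier counted from the reactant at its lowest located minimum.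

I take the two ends of the step. The calculation places them at a -0.3 kcal/mol reaction energy in electronic energy between the separate, relaxed molecules of the two sides at PBE0-D3(BJ)/def2-TZVP//B3LYP-D3(BJ)/def2-SVP in the gas phase.

Now the continuum media, one at a time. Going from the gas phase to a conductor-like polarizable continuum model of toluene at B3LYP-D3(BJ)/def2-SVP, in electronic energy, moves the barrier, counted from the reactant at its lowest located minimum, by 0.6 kcal/mol, which counts as about the same. Going from the gas phase to the SMD (solvation model based on density) continuum model of toluene at B3LYP-D3(BJ)/def2-SVP, in electronic energy, moves the barrier, counted from the reactant at its lowest located minimum, by 0.7 kcal/mol, which counts as about the same. Going from the gas phase to a conductor-like polarizable continuum model of acetonitrile at B3LYP-D3(BJ)/def2-SVP, in electronic energy, lowers the barrier, counted from the reactant at its lowest located minimum, by 1.3 kcal/mol. Going from the gas phase to the SMD (solvation model based on density) continuum model of acetonitrile at B3LYP-D3(BJ)/def2-SVP, in electronic energy, lowers the barrier, counted from the reactant at its lowest located minimum, by 1.4 kcal/mol.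

How high is the climb, then? The barrier in electronic energy above the reactant at its lowest located minimum in the gas phase, always with the saddle point and the minima on both sides as optimised at B3LYP-D3(BJ)/def2-SVP, comes to 37.6 kcal/mol at B3LYP-D3(BJ)/def2-SVP, 40.4 kcal/mol at M06-2X/6-311+G(d,p), 36.0 kcal/mol at PBE0-D3(BJ)/def2-SVP, 38.8 kcal/mol at ωB97X-D/6-311+G(d,p) and 37.3 kcal/mol at PBE0-D3(BJ)/def2-TZVP. The blind forecast of 28.0 kcal/mol for the barrier in electronic energy above the reactant at its lowest located minimum at PBE0-D3(BJ)/def2-TZVP//B3LYP-D3(BJ)/def2-SVP in the gas phase lies 9.3 kcal/mol under the calculated value.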